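Which bonds have to be made and broken in `C=C/[CH:2]=[CH:8]\[CH:6]=[CH:3]/[CH2:5]C(F)(F)F>>C=C[CH2:2]/[CH:8]=[CH:6]\[CH:3]=[CH:5]\C(F)(F)F`, and what does each reacting atom bear on either side? As drawn, from left to right, this step is a [1,5]-sigmatropic hydrogen shift. H5-C2 has to form and H5-C5 has to break: these are the one bond made and the one bond broken. No carbon-carbon bond forms or breaks, and the eight carbons of the chain keep their sequence, so reactant and product are neutral, open-chain isomers.

The reactant `C=C/[CH:2]=[CH:8]\[CH:6]=[CH:3]/[CH2:5]C(F)(F)F` is a triene. C8-C2 and C3-C6 are drawn as double bonds, both cis, and the vinyl group on C2 continues them into a conjugated row of three double bonds. That row ends at C3, whose neighbour C5 is a saturated methylene carbon. C5 bears H5, a second hydrogen, the trifluoromethyl group and C3. At the other end of the five-carbon stretch C5, C3, C6, C8, C2 stands C2, a doubly bonded carbon with one hydrogen, the vinyl group and C8. The inner atoms C3, C6 and C8 each bear one hydrogen and no substituent.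

In the product `C=C[CH2:2]/[CH:8]=[CH:6]\[CH:3]=[CH:5]\C(F)(F)F`, C5-C3 rises to a double bond, C6-C8 rises to a double bond, C3-C6 drops to a single bond and C8-C2 drops to a single bond. C2 is now a methylene carbon bearing the former H5, its own hydrogen, the vinyl group and C8, and this carbon separates the vinyl group from a new diene. C5 now bears one hydrogen and the trifluoromethyl group at the end of that diene, where C5-C3 is drawn trans and C6-C8 cis.

Gas phase, electronic energies, barriers from the reactant at its lowest located minimum; the geometries come from B3LYP-D3(BJ)/def2-SVP. At M06-2X/def2-TZVP this step's barrier is 43.4 kcal/mol, at ωB97M-V/def2-TZVP 42.6 kcal/mol: a move by -0.8 kcal/mol. Eight of ten of the 502 steps of its class computed alike show a move between -0.4 kcal/mol and +1.0 kcal/mol, with a median of +0.2 kcal/mol: this step lies under the lower end of that span. A small median move, +0.2 kcal/mol: on a next step of this class computed alike allow for 0.8 kcal/mol around the barrier at M06-2X/def2-TZVP with the median added: so near the sum came to the barrier at ωB97M-V/def2-TZVP in eight of ten or more of these steps. This step's own sum, 43.6 kcal/mol, misses its barrier at ωB97M-V/def2-TZVP by 1.0 kcal/mol: more than the allowance.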